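A: Which bonds change in this step? `[Pd:1](<-[P:3](C)(C)C)([Br:5])[C@@H:4](C(=O)OC)[CH2:6]c1c(c(Br)cc(C(=O)c2cc(c(O)c3oc(cc23)CC)Br)c1)O>>[PdH:1]<-1(<-[P:3](C)(C)C)([Br:5])<-[CH:4](=[CH:6]1c1cc(cc(Br)c1O)C(c1c2c(c(O)c(c1)Br)oc(c2)CC)=O)C(OC)=O`

B: In the drawing Pd1-H6 forms while C6-H6 breaks; C6 joins Pd1 as part of the bound alkene.

A: What kind of step is that?

B: In kind, the step is a beta-hydride elimination at palladium.

A: What sits on the metal?

B: In the starting complex Pd1 bears trimethylphosphine and bromide. At the start H6 and C6 are held by Pd1 in an agostic contact that is not drawn. At the start C4 stands across Pd1 from P3, at the end the former H6 from Br5, and no rearranged form was examined.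

A: What produced the geometries?

B: Structures and energies were obtained with OrbMol v2, which is a neural network potential.

A: Give me the blind forecast first.

B: The forecaster saw the structures, the kind of step and a remark on the starting form, and no number. It judged the start already primed, with C6-H6 leaning into the open site on Pd1, and it took what remained for a short slide of H6 from C6 to Pd1 through a compact cyclic arrangement, which promised a small barrier. It reasoned that the strongly donating phosphine opposite C4 weakened Pd1-C4, that the aryl ring on C6 stabilised the growing double bond, and that the ester on C4 made the new alkene a good acceptor of electrons from the metal. It saw bromide opposite the agostic site as a suitable partner for the incoming hydride. It judged that the cost of breaking a carbon-hydrogen bond and a metal-carbon bond was only partly repaid by the metal-hydride bond and the hold on the alkene, and it called the step mildly uphill. It placed the saddle point rather late, with Pd1-H6 almost a full hydride bond and C6-H6 well stretched, and it credited the ease of the step to the agostic start.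

A: What was done to the energies?

B: OrbMol v2 imitates ωB97M-V/def2-TZVPD; a small network taught at this level on like steps corrected the electronic energies.

A: Where does the scale begin?

B: Gas-phase electronic energy is meant, measured from the first minimum.

A: And the barrier?

B: The path passes through a saddle point 2.1 kcal/mol above the start. A single starting conformer stands behind the barrier. The guess of 5.0 kcal/mol for the barrier was 2.9 kcal/mol too high.

A: And the end?

B: The second minimum sits 1.3 kcal/mol below the first. For the end minus the start the forecast was 2.5 kcal/mol, 3.8 kcal/mol too high.

A: How far can one lean on these energies?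

B: One barrier of the step, forward or back, is near the error of the method. The electronic energies hold no zero-point energy, and a hydrogen moves in this step.

A: What does the moving hydrogen do?

B: C6-H6 passes from 1.20 Å at the start to 1.67 Å at the saddle. The guess of 1.60 Å for C6-H6 at the saddle point was 0.07 Å too short. At the saddle point Pd1-H6 is 1.56 Å, at the end 1.54 Å. On Pd1-H6 in the transition state the forecaster offered 1.57 Å, which is 0.01 Å too long. At the transition state the angle C6-H6-Pd1 is 88°, at the end 70°.

A: And the frame around it?

B: At the start Pd1-C6 is 2.30 Å, at the saddle point 2.24 Å. Pd1-C4 passes from 2.04 Å at the start to 2.15 Å at the saddle and to 2.27 Å at the end. C4-C6 goes from 1.49 Å through 1.41 Å in the transition state to 1.37 Å. Pd1-Br5 moves from 2.43 Å at the start to 2.48 Å at the saddle and to 2.53 Å at the end. Pd1-P3 comes to 2.28 Å at the saddle point, against 2.33 Å at the start and 2.24 Å at the end. The bound alkene ends with its two groups on opposite sides of the double bond.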